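`C=[CH:6]/[N:2]=[C:7](/C)[NH:1]O`

The bonds to be made and broken are named by their atom labels, N1, N2, C6 and C7, in `C=[CH:6]/[N:2]=[C:7](/C)[NH:1]O>>C[C:7]#[N:2].C=[CH:6][NH:1]O`. In this step, as in every member of its class, a carbon-nitrogen bond forms, two carbon-nitrogen bonds break and a carbon-nitrogen double bond becomes a triple bond; the members are steps that start from one molecule, all from a public data set and recomputed here. For the class it counts which bonds change and which of them share an atom, nothing else in the molecule; no member has more than 9 non-hydrogen atoms.

The reactant is a single open-chain molecule, an amidine. C7 carries a methyl group, a double bond to N2 and a single bond to N1. N1 bears one hydrogen and a hydroxyl group. N2 has C6 as its other neighbour, and C6 is the inner carbon of a vinyl group, with one hydrogen and a double bond to a terminal methylene. N1 and C6 are unbonded in the drawing and stand three bonds apart, along the chain through C7 and N2. N1-C6 forms, C6-N2 breaks and N1-C7 breaks, and C7-N2 rises to a triple bond. At the saddle point the reacting atoms N1, C6, N2 and C7 form a ring of four atoms. The one molecule gives two: acetonitrile, in which C7 bears its methyl group and the triple bond to N2, and a hydroxylamine, in which N1 now bears the vinyl group beside its hydrogen and hydroxyl group.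

Both barriers are electronic energies in the gas phase, counted from the minimum at the reactant end of the path, on geometries from B3LYP-D3(BJ)/def2-SVP. 77.9 kcal/mol at M06-2X/def2-TZVP, 76.5 kcal/mol at ωB97M-V/def2-TZVP: this step's barrier moves by -1.4 kcal/mol between the two. The class's own record, 36 steps computed alike: a median move of -1.3 kcal/mol, eight of ten from -2.0 kcal/mol to -0.4 kcal/mol: this step lies inside that span. For a next step of this class computed alike, add the class's median to its barrier at M06-2X/def2-TZVP and allow 0.9 kcal/mol either way for the barrier at ωB97M-V/def2-TZVP: in the class itself that held for eight of ten or more of the steps. This step's own barriers, 77.9 kcal/mol at M06-2X/def2-TZVP and 76.5 kcal/mol at ωB97M-V/def2-TZVP, differ by 1.4 kcal/mol; once the median is added the distance is 0.1 kcal/mol (the sum: 76.6 kcal/mol): within the allowance. This step is one of the 36 steps counted.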